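`C[SiH:7](C)[O:9]/[C:2](C(F)(F)F)=[CH:4]\[C:6](C(F)F)=[O:1]>>C[SiH:7](C)[O:1]/[C:6](C(F)F)=[CH:4]\[C:2](C(F)(F)F)=[O:9]`

`C[SiH:7](C)[O:9]/[C:2](C(F)(F)F)=[CH:4]\[C:6](c1ccoc1)=[O:1]>>C[SiH:7](C)[O:1]/[C:6](c1ccoc1)=[CH:4]\[C:2](C(F)(F)F)=[O:9]`

Each of the two reactions drawn here, read from left to right, is a 1,5-shift of a silyl group between the two oxygens of a silyl enol ether of a 1,3-dicarbonyl compound.

What stays the same in both reactions is the frame. The silicon, Si7, carries two methyl groups and a hydrogen, and it sits on O9. O9 is attached to C2, which carries a trifluoromethyl group. C2 is double-bonded to C4, a carbon with one hydrogen, and C4 is joined to C6, the carbon of a ketone whose oxygen is O1. Each reactant is a silyl enol ether at one end of the chain and a ketone at the other. In both the difluoromethyl member and the 3-furyl member, O1-Si7 forms and O9-Si7 breaks. In the same step, C2-O9 rises to a double bond, C4-C2 drops to a single bond, C6-C4 rises to a double bond and O1-C6 drops to a single bond.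

The one group that differs sits on C6. In the difluoromethyl member it is a difluoromethyl group, a carbon with two fluorines and a hydrogen. In the 3-furyl member it is a 3-furyl group, a five-membered ring with one oxygen, tied to C6 through a ring carbon. C6 neither gains nor loses a neighbour, and it is bonded directly to O1, the atom that takes the silicon. Each product is again a silyl enol ether, now at the C6 end, with a trifluoromethyl ketone at C2.

Either member's barrier starts from the reactant at its lowest located minimum; the kind of energy and the medium stay the same throughout: electronic energy, in the gas phase; no structure is optimised anew for either level: the geometries are those of B3LYP-D3(BJ)/def2-SVP; at 1.0 kcal/mol or less a gap counts as too close to call.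

At B3LYP/def2-SVP one finds a barrier of 10.7 kcal/mol for the difluoromethyl member and of 8.2 kcal/mol for the 3-furyl member; between the two lies a gap of 2.5 kcal/mol, the 3-furyl member being the lower.

For the difluoromethyl member the barrier at B3LYP-D3(BJ)/def2-SVP is 11.0 kcal/mol, for the 3-furyl member it is 8.4 kcal/mol; the gap is 2.6 kcal/mol, and the lower barrier is the 3-furyl member's.

The change from B3LYP/def2-SVP to B3LYP-D3(BJ)/def2-SVP moves the difluoromethyl member's barrier by +0.3 kcal/mol and the 3-furyl member's by +0.2 kcal/mol; the gap between the two, counted as the 3-furyl member's barrier less the difluoromethyl member's, changes from -2.5 kcal/mol to -2.6 kcal/mol, by 0.1 kcal/mol.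

Over 42 counted pairs, made of 51 reactions of this class, a single barrier moves by a median of 0.3 kcal/mol, the gap of a pair by a median of 0.3 kcal/mol, signs left aside; eight of ten gaps keep within 0.6 kcal/mol; the order that is called at B3LYP/def2-SVP, in 15 pairs, stands at B3LYP-D3(BJ)/def2-SVP in 13, is turned round in none and is too close to call in 2; this pair is one of those counted.

If a further pair of this class is in question, carry the gap over from B3LYP/def2-SVP to B3LYP-D3(BJ)/def2-SVP unchanged and allow 0.6 kcal/mol, which covers eight cases of ten; a single barrier moves no further here than a gap: 0.3 kcal/mol in the median against 0.3 kcal/mol; these numbers are on the change of level alone, not on how true either level is.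

Worked on this pair: a move of 0.1 kcal/mol, within the 0.6 kcal/mol that eight of ten keep; the pair's order holds: the 3-furyl member has the lower barrier at B3LYP/def2-SVP and at B3LYP-D3(BJ)/def2-SVP.

How often such an estimate holds was counted on some computed cases of the class; for further cases it may hold less often.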